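How does the barrier for losing carbon monoxide respond when the trifluoromethyl group becomes a difluoromethyl group?

Let us begin with the drawing. The trifluoromethyl member runs `COC(=O)[C:4]1=[C:10](C(F)(F)F)[N:7](C)[C:5](=[O:1])[C:2]1=O>>COC(=O)[C:4](/[C:10](C(F)(F)F)=[N:7]/C)=[C:2]=O.[C-:5]#[O+:1]`, and the difluoromethyl member starts from `COC(=O)[C:4]1=[C:10](C(F)F)[N:7](C)[C:5](=[O:1])[C:2]1=[O:8]`. The reactant is a five-membered ring. In it, N7 carries a methyl group, C4 carries the ester group, and C2 and C5 are both carbonyl carbons. C5 leaves with O1 as carbon monoxide, so N7-C5 breaks and C5-C2 breaks. The ring is then open: N7-C10 rises to a double bond, C4-C10 drops to a single bond, C2-C4 rises to a double bond, and C5-O1 rises to a triple bond. The varied group stands on C10. That atom is bonded to N7 and C4, and neither bond that breaks touches it. The one change is a hydrogen in place of a fluorine on the group at C10, next to an atom that loses a bond.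

The forecaster reasoned that the stronger acceptor trifluoromethyl would stabilise the delocalised reactant slightly more. That extra stabilisation should be partly lost at the transition state, which would nudge the trifluoromethyl barrier upward. The forecaster argued that the size of the trifluoromethyl group would push the other way as the ring opened. The forecaster concluded that these small opposed effects would leave the two barriers about the same, with the difluoromethyl barrier very slightly lower.

Unless something else is named, an energy here is an electronic energy at ωB97M-V/def2-TZVP on geometries from B3LYP-D3(BJ)/def2-SVP in the gas phase, and a barrier is counted from the reactant at its lowest located minimum. The blind forecast that the two barriers would come out about the same does not hold: the barrier in electronic energy above the reactant at its lowest located minimum at ωB97M-V/def2-TZVP//B3LYP-D3(BJ)/def2-SVP in the gas phase for the difluoromethyl member, 43.4 kcal/mol, is higher than that for the trifluoromethyl member, 41.1 kcal/mol. As for the size of the gap, the blind forecast of 0.6 kcal/mol for the gap between the two barriers in electronic energy above the reactant at its lowest located minimum at ωB97M-V/def2-TZVP//B3LYP-D3(BJ)/def2-SVP in the gas phase came out 1.7 kcal/mol too small. In the calculation, the barrier in electronic energy above the reactant at its lowest located minimum at ωB97M-V/def2-TZVP//B3LYP-D3(BJ)/def2-SVP in the gas phase of the difluoromethyl member lies 2.3 kcal/mol above that of the trifluoromethyl member.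

Now let us open up the two transition states. Charges are IAO charges and bond orders are Wiberg bond orders in the IAO basis, at B3LYP-D3(BJ)/def2-SVP. The transition state is late in both members.

Start with N7-C5, the breaking bond at N7, the neighbour of C10. The two members are about the same in the share of its change in bond order that N7-C5 has made and the charge on N7, all at the transition state.

Then comes the other breaking bond, C5-C2. The share of its change in bond order that C5-C2 has made at the transition state of the trifluoromethyl member, 65%, is smaller than that at the transition state of the difluoromethyl member, 72%.

Stay with that bond and look at its two carbons. On the carbon that departs, the charge on C5 at the transition state of the difluoromethyl member, 0.19 e, is more negative than that at the transition state of the trifluoromethyl member, 0.22 e. At the other end of the bond, the charge on C2 at the transition state of the trifluoromethyl member, 0.44 e, is more negative than that at the transition state of the difluoromethyl member, 0.47 e.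

Next, look at where the step ends, with the open chain and carbon monoxide apart. There, the reaction energy in electronic energy between the separate, relaxed molecules of the two sides at ωB97M-V/def2-TZVP//B3LYP-D3(BJ)/def2-SVP in the gas phase for the difluoromethyl member, 29.3 kcal/mol, is higher than that for the trifluoromethyl member, 24.4 kcal/mol.

Finally, the two barriers can be set side by side once more: the barrier in electronic energy above the reactant at its lowest located minimum at B3LYP-D3(BJ)/def2-SVP in the gas phase for the difluoromethyl member, 46.5 kcal/mol, is higher than that for the trifluoromethyl member, 43.3 kcal/mol.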